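A: The forecaster thought of one thing on seeing `Fc1c(F)c(F)c([C:4]2=[CH:2][C:7](=[O:10])[C:5](=[O:3])[O:8]2)c(F)c1F>>Fc1c(F)c(F)c([C:4]([CH:2]=[C:7]=[O:10])=[O:8])c(F)c1F.[C-:5]#[O+:3]`: C5 would leave the ring with O3 as carbon monoxide.

B: The step drawn here, read from left to right, is a loss of carbon monoxide from a furan-2,3-dione to an alpha-oxoketene. What does the drawing itself give us?

A: A five-membered ring of O8, C4, C2, C7 and C5. C4 carries the pentafluorophenyl group and is double-bonded to C2, which bears the one ring hydrogen. C7 carries O10 as a carbonyl, and C5 carries O3 as a second carbonyl right beside it. Two bonds break, O8-C5 and C5-C7, and both of them end at C5.

B: What becomes of the four ring atoms left behind?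

A: They open into a chain. C2-C4 drops to a single bond, C7-C2 rises to a double bond, and O8-C4 rises to a double bond, while C5-O3 in the departing fragment rises to a triple bond. O8 ends as a ketone oxygen on C4, and C7 ends in the ketene unit with O10.

B: So the two products are separate molecules?

A: Yes. C5 keeps O3 and nothing else, and that fragment is `[C-]#[O+]`. The other product is `[O:10]=[C:7]=[CH:2][C:4](=[O:8])c1c(F)c(F)c(F)c(F)c1F`, with the pentafluorophenyl group still on C4.

B: What did the forecaster make of the two breaking bonds?

A: The forecaster reasoned that both would break in one concerted motion. It expected C5-C7 to be stretched somewhat more than O8-C5 at the transition state. It argued that the oxygen would keep partial bonding to the departing carbon longer through its lone pairs.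

B: And the barrier?

A: The forecaster judged that the step would need heating and then proceed cleanly. It expected a barrier to suit such a step.

B: Where would the transition state sit along the path?

A: The forecaster reasoned that bond breaking would be advanced while the ketene would be incomplete. It concluded that the transition state would be central.

B: Now the calculation. Begin with the intact ring: how long are the two bonds?

A: The optimised reactant has O8-C5 at 1.39 Å at the reactant end of the path and C5-C7 at 1.56 Å.

B: And the carbon-oxygen bond at the transition state?

A: The computed structure there has O8-C5 at 2.08 Å at the transition state. The forecast of 1.90 Å for O8-C5 came out 0.18 Å too short.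

B: The carbon-carbon bond, then?

A: The same structure holds C5-C7 at 2.04 Å. The forecast of 2.05 Å for C5-C7 came out 0.01 Å too long, which counts as a hit.

B: How high is the climb to that structure?

A: What follows is electronic energy at ωB97M-V/def2-TZVP on geometries from B3LYP-D3(BJ)/def2-SVP in the gas phase wherever nothing else is named, with each barrier counted from the reactant at its lowest located minimum. In the calculation, the step has a barrier in electronic energy above the reactant at its lowest located minimum at ωB97M-V/def2-TZVP//B3LYP-D3(BJ)/def2-SVP in the gas phase that comes to 26.0 kcal/mol. The blind forecast of 32.0 kcal/mol for the barrier in electronic energy above the reactant at its lowest located minimum at ωB97M-V/def2-TZVP//B3LYP-D3(BJ)/def2-SVP in the gas phase came out 6.0 kcal/mol too high.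

B: And the two sides of the reaction against each other?

A: The whole step comes with a reaction energy in electronic energy between the separate, relaxed molecules of the two sides at ωB97M-V/def2-TZVP//B3LYP-D3(BJ)/def2-SVP in the gas phase that comes to 11.8 kcal/mol.

B: Now the bonding at the transition state.

A: By bond order is meant the Wiberg bond order in the IAO basis, by charge the IAO charge, at B3LYP-D3(BJ)/def2-SVP. The two breaking bonds show an O8-C5 bond order of 0.24 at the transition state and a C5-C7 bond order of 0.39.

B: What of the bonds around them?

A: The opening chain shows an O8-C4 bond order of 1.57, a C7-C2 bond order of 1.42 and a C2-C4 bond order of 1.23. The departing fragment has a C5-O3 bond order of 2.40, and the ketene end has an O10-C7 bond order of 1.95.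

B: What about the charges on the ring atoms beside the breaking bonds?

A: On the oxygen side stand O8 with a charge of -0.31 e at the reactant end of the path and O8 with a charge of -0.40 e at the transition state. Then come C5 with a charge of 0.47 e at the reactant end of the path and C5 with a charge of 0.29 e at the transition state. The third pair is C7 with a charge of 0.30 e at the reactant end of the path and C7 with a charge of 0.42 e at the transition state.

B: How do the two breaking bonds run along the path?

A: Along the path the bonds change in one stage. Along the path C5-C7 lags behind O8-C5.

B: How far has each one come at the transition state?

A: O8-C5 has covered 76% of the way to its product bond order at the transition state, and C5-C7 has covered 55% of the way to its product bond order. The forecast that C5-C7 would be stretched more, with O8 staying bonded to C5 longer, does not hold. The two breaking bonds have made 66% of their change in bond order on average.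

B: And the position of the transition state on the path?

A: The blind forecast that the transition state would be central does not hold: the transition state is late.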